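`C[Si](C)(C)C[C:2]1=[CH:1][CH2:4][CH2:5]1`

Four bonds have to be reckoned with here, C4-C5, C4-C1, C2-C5 and C1-C2, and the reaction that holds them is `C[Si](C)(C)C[C:2]1=[CH:1][CH2:4][CH2:5]1>>C[Si](C)(C)C[C:2]([CH:1]=[CH2:4])=[CH2:5]`. As drawn, from left to right, this step is an electrocyclic ring opening of a cyclobutene.

The reactant `C[Si](C)(C)C[C:2]1=[CH:1][CH2:4][CH2:5]1` has a four-membered ring of carbon atoms, and read around the ring they are C2, C1, C4 and C5. C2 and C1 carry the ring's double bond. C4 and C5 are the two saturated ring atoms, each a methylene, and C4-C5 is the one ring bond that touches neither C1 nor C2. C1 bears a single hydrogen. C2 bears no hydrogen; its substituent outside the ring is a methylene group leading to a silicon atom with three methyl groups, so the silicon stands two bonds from C2. That trimethylsilylmethyl group is the only substituent on the ring. The two ring methylenes therefore have different neighbours: C5 is attached to the substituted carbon, and C4 to the carbon with the hydrogen.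

In the step as drawn, C4-C5 breaks and the ring is opened. C4-C1 rises to a double bond, C2-C5 rises to a double bond, and C1-C2 drops to a single bond. No bond forms between atoms that are unbonded in the reactant, and no bond within the trimethylsilylmethyl group changes, nor does the bond that ties this group to C2. What is new in the product `[CH2:4]=[CH:1][C:2](=[CH2:5])C[Si](C)(C)C` is an open chain with two double bonds joined through C1-C2: C4 and C5 are now its terminal methylene ends, and the trimethylsilylmethyl group stands on C2.

Both barriers count from the reactant at its lowest located minimum, at B3LYP-D3(BJ)/def2-SVP, with geometries and harmonic frequencies of that level, as an ideal gas at 298.15 K and 1 atm; in this class one molecule passes through the saddle point. From electronic to Gibbs free energy a barrier adds three changes: zero-point energy, thermal enthalpy, and entropy times minus the temperature. This reaction's barrier: 36.1 kcal/mol in electronic energy, 34.6 kcal/mol in free energy; the correction is -1.5 kcal/mol. In the 208 reactions counted for this class the median correction is -1.8 kcal/mol, four in five from -2.5 kcal/mol to -1.3 kcal/mol; here it lies inside that range. A margin of 0.7 kcal/mol around the electronic barrier less 1.8 kcal/mol took in at least four in five of these reactions: keep it for a further reaction. Here: 34.3 kcal/mol with the median correction, 34.6 kcal/mol by the calculation: 0.3 kcal/mol apart, inside the margin.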